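Notes to self on this step. The forecaster could see the structures, the bonds that change, the level, the medium and what was asked, and it could see no number of the calculation.

The step as drawn: `CCN=[C:8]=[N:2]C.C[C:9](=[O:7])[OH:1]>>CC/N=[C:8](/[NH:2]C)[O:7][C:9](C)=[O:1]`. As drawn, from left to right, this step is an addition of a carboxylic acid to a carbodiimide over a ring of six, giving the O-acylisourea. Partner A is `CCN=[C:8]=[N:2]C`, which bears N2 and C8, and partner B is `C[C:9](=[O:7])[OH:1]`, which bears O1, H1, O7 and C9.

Reading the drawing: in partner A, C8 is the central carbon, double-bonded to N2 and to the nitrogen that carries the ethyl group, and N2 carries a methyl group. In partner B, C9 carries a methyl group, a double bond to O7 and a single bond to O1, and O1 carries H1. Two bonds form, N2-H1 and C8-O7, and O1-H1 breaks. In the product N2-C8 drops to a single bond, O7-C9 drops to a single bond and C9-O1 rises to a double bond. The other nitrogen keeps its double bond to C8. So O7 ends up bridging C8 and C9, and N2 ends up carrying the former H1 and its methyl group.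

The forecaster reasoned that O7 would act as the nucleophile toward C8. It reasoned that C8 would be strongly electrophilic between its two nitrogens. The forecaster pictured the acid as proton donor and nucleophile at once, with H1 delivered to N2 through a cyclic arrangement. The forecaster expected that arrangement to let the proton move nearly linearly and to keep the electronic barrier low. The forecaster argued that the free energy counted from separated molecules would add the cost of bringing two molecules together and freezing their rotations. The forecaster judged the barrier to be the electronic part plus that cost. The forecaster reasoned that an acidic proton paired with a basic nitrogen would leave N2-H1 clearly shortened and short of a full bond. It expected C8-O7 to lie beyond a normal single bond but within bonding reach. The forecaster concluded that bonds partly made and broken would place the transition state centrally between reactants and product.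

Now to the calculation. Barriers are counted from the separated molecules; unless something else is named they are given in free energy (low modes after Grimme, 1 atm), in the gas phase, at ωB97M-V/def2-TZVP//B3LYP-D3(BJ)/def2-SVP. On the height of the climb, keeping the structures of the saddle point and of the minima on both sides as B3LYP-D3(BJ)/def2-SVP gave them, the barrier in free energy (low modes after Grimme, 1 atm) above the separated molecules in the gas phase is 12.3 kcal/mol at B3LYP-D3(BJ)/def2-SVP, 19.3 kcal/mol at M06-2X/6-311+G(d,p), 20.2 kcal/mol at M06-2X/def2-TZVP, 18.8 kcal/mol at ωB97X-D/6-311+G(d,p) and 18.6 kcal/mol at ωB97M-V/def2-TZVP. The blind forecast of 22.0 kcal/mol for the barrier in free energy (low modes after Grimme, 1 atm) above the separated molecules at ωB97M-V/def2-TZVP//B3LYP-D3(BJ)/def2-SVP in the gas phase lies 3.4 kcal/mol over the calculated value. For the balance of the whole step, the calculation has a reaction energy of -2.4 kcal/mol in free energy (low modes after Grimme, 1 atm) between the separate, relaxed molecules of the two sides at ωB97M-V/def2-TZVP//B3LYP-D3(BJ)/def2-SVP in the gas phase.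

Geometry next, beginning with the new bond to the proton. The optimised structures have N2-H1 at 1.02 Å at the product end of the path, beside N2-H1 at 1.16 Å at the transition state. The forecast of 1.30 Å for N2-H1 is 0.14 Å longer than the calculated value. The new bond between the two partners is the other one to look at. Here the path offers C8-O7 at 1.41 Å at the product end of the path, beside C8-O7 at 2.10 Å at the transition state. The forecast of 1.85 Å for C8-O7 is 0.25 Å shorter than the calculated value. The old bond to the proton shows O1-H1 at 1.00 Å at the reactant end of the path, beside O1-H1 at 1.36 Å at the transition state.

For what comes now, by bond order is meant the Wiberg bond order in the IAO basis, by charge the IAO charge, at B3LYP-D3(BJ)/def2-SVP. On the frontier orbitals, the gap from the HOMO of partner A to the LUMO of partner B at B3LYP-D3(BJ)/def2-SVP, 6.8 eV, is smaller than the gap from the HOMO of partner B to the LUMO of partner A at B3LYP-D3(BJ)/def2-SVP, 8.5 eV. As for the charge on the two molecules, partner A has given up 0.23 e of charge at the transition state, and partner B has taken up 0.23 e of charge at the transition state. Deforming the partners has its price, and the electronic distortion energy of partner B at B3LYP-D3(BJ)/def2-SVP in the gas phase, 42.7 kcal/mol, is larger than that of partner A, 14.3 kcal/mol. Set against those deformations is an electronic interaction energy of -56.6 kcal/mol between the two distorted partners at the transition state at B3LYP-D3(BJ)/def2-SVP in the gas phase.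

Back to the bonds themselves. The calculation has an N2-H1 bond order of 0.56 at the transition state, a C8-O7 bond order of 0.23 and an O1-H1 bond order of 0.30. Among the neighbouring bonds stand a C9-O1 bond order of 1.44, an N2-C8 bond order of 1.49 and an O7-C9 bond order of 1.46. Along the path the bonds change in one stage. Along the path O1-H1 and N2-H1 change together, and along the path N2-H1 changes before C8-O7. In terms of progress, N2-H1 has made 61% of its change in bond order at the transition state, and O1-H1 has made 62% of its change in bond order. C8-O7 has made 25% of its change in bond order. The three forming and breaking bonds have made 49% of their change in bond order on average. The blind forecast that the transition state would be central holds: this is a central transition state.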